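Which groups sit on the reacting atoms in `c1ccc(C/[CH:9]=[CH:7]/[CH2:8][B:3]2OCCO2)cc1>>c1ccc(C[C@@H:9]([CH:7]=[CH2:8])[B:3]2OCCO2)cc1`? On the left of the arrow, C9 carries one hydrogen and a benzyl group, and a double bond joins it to C7, which carries one hydrogen. C8 is the methylene carbon next to C7, and it holds B3. The ring that holds the boron has five members: the boron, two oxygens and two carbons. Both oxygens stand directly on the boron. The phenyl ring is linked to the chain through the benzylic methylene carbon.

What is different on the right of the arrow? B3 now stands on C9. That carbon carries four different groups: a hydrogen, the benzyl group, the boron ring and a vinyl group, and it is drawn as a stereocentre of one configuration. C8 is now the terminal methylene carbon of the vinyl group, doubly bonded to C7.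

What has to happen to get from one side to the other? The two sides are isomers. Each chain carbon keeps its hydrogens: two on C8, one on C7 and one on C9. The boron ring and the phenyl ring come through untouched. The boron has three bonds on both sides, two to oxygen and one to carbon, and neither side has a formal charge. Only the carbon that holds the boron differs, and the double bond has changed sides at C7. The boron has to leave one end of the three-carbon chain and reach the other.

What does that passage cost?

Energies are electronic, at B3LYP-D3(BJ)/def2-SVP; the barrier is counted from the minimum at the reactant end of the path; each number in a solvent rests on single points at the gas-phase geometries and is set against the gas phase; 0.5 kcal/mol or less counts as about the same. The calculation finds a barrier of 40.5 kcal/mol in the gas phase for the passage of the boron from C8 to C9.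

For acetonitrile, the conductor-like model lowers the barrier by 0.2 kcal/mol; SMD raises it by 0.5 kcal/mol: both count as about the same as in the gas phase. For toluene, the conductor-like model lowers the barrier by 0.1 kcal/mol; SMD raises it by 0.6 kcal/mol: the first counts as about the same as in the gas phase. Between the two solvents in the conductor-like model the barrier differs by 0.1 kcal/mol, which counts as about the same.

By charge is meant the IAO charge. The labelled atoms are the ring boron B3 and the chain carbons C7, C8 and C9: at them B3-C9 forms, B3-C8 breaks, C8-C7 rises to a double bond and C7-C9 drops to a single bond. The labelled atoms bear about as much charge, whatever its sign, at the transition state as at the reactant end of the path. In every 100 steps computed alike whose labelled atoms bear about as much charge, signs aside, at the transition state, acetonitrile in the conductor-like model lowers the barrier in 46, raises it in 18 and leaves it about the same in 36: this step belongs to the 36 with about the same barrier; in SMD acetonitrile leaves this step's barrier about the same.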